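`C[O:4][CH:5](O)[CH:9](C)[CH2:3]N`

What sits where: C5 carries the methoxy oxygen O4 and a hydroxyl group, and its neighbour C9 carries a methyl group. C9 also holds C3, the methylene end that bears the amino group. The reaction as drawn is `C[O:4][CH:5](O)[CH:9](C)[CH2:3]N>>C[O:4][CH:9](C)[CH:5](O)[CH2:3]N`. Two bonds break, C9-C3 and C5-O4, and two bonds form, C5-C3 and C9-O4. So O4 and C3 trade places across the carbon-carbon bond between C5 and C9, and that bond stays in place. At the transition state the reacting atoms form a ring of four atoms.

The forecaster reasoned that an uncatalysed neutral exchange would have to pay for the whole reorganisation at the two carbons, and it expected a barrier typical of such an exchange. The forecaster reasoned that O4 would start moving first because its lone pairs could bridge two carbons. C5-O4 should stretch before C9-O4 could form. The forecaster thought that C3 would move only afterwards because a saturated carbon had no lone pair for such a bridge. The forecaster concluded that the path would divide into two recognisable stages, with the oxygen motion in front and the carbon motion behind it. The transition state should sit near the middle of the path.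

Now the path. For the numbers along it, the level is B3LYP-D3(BJ)/def2-SVP in the gas phase and the energies are given in electronic energy, unless something else is named; a barrier is counted from the minimum at the reactant end of the path. Bond orders are Wiberg bond orders in the IAO basis. Look at C5-O4 here: 3% into the stretch of the path in which the bonds change, the electronic energy at B3LYP-D3(BJ)/def2-SVP in the gas phase stands at 25.6 kcal/mol above the minimum at the reactant end of the path; C5-C3 is 2.57 Å long (bond order 0.01), C9-O4 is 2.50 Å long (0.01), C9-C3 is 1.56 Å long (0.96), C5-O4 is 1.80 Å long (0.73).

Which of the two bonds at O4 changes ahead along the path? The blind forecast that C5-O4 would change before C9-O4 along the path holds: along the path C9-O4 lags behind C5-O4. And C5-O4 against C9-C3? Along the path C5-O4 changes before C9-C3. And the two bonds that form, C5-C3 and C9-O4? Along the path C5-C3 and C9-O4 change together. On the overall shape of the path, the blind forecast that the path would run in two stages does not hold: the path runs in one stage.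

Where does the transition state lie? The transition state comes at 57% of the stretch of the path in which the bonds change. The blind forecast that the transition state would be central holds: judged by how far the bond changes have come at the transition state, 50% on average (under 40% early, over 60% late), the transition state is central; the per cent of the stretch says where it lies on the way, which is another measure.

For the height of the pass, the calculation gives a barrier in electronic energy above the minimum at the reactant end of the path at ωB97M-V/def2-TZVP//B3LYP-D3(BJ)/def2-SVP in the gas phase that comes to 95.9 kcal/mol. Alongside it stands a barrier in electronic energy above the minimum at the reactant end of the path at B3LYP-D3(BJ)/def2-SVP in the gas phase that comes to 89.8 kcal/mol. The blind forecast of 58.0 kcal/mol for the barrier in electronic energy above the minimum at the reactant end of the path at B3LYP-D3(BJ)/def2-SVP in the gas phase came out 31.8 kcal/mol too low.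

Then on to C9-O4 and C5-C3: 74% into the stretch of the path in which the bonds change, the electronic energy at B3LYP-D3(BJ)/def2-SVP in the gas phase stands at 77.2 kcal/mol above the minimum at the reactant end of the path; C5-C3 is 2.10 Å long (bond order 0.53), C9-O4 is 1.98 Å long (0.50), C9-C3 is 2.33 Å long (0.12), C5-O4 is 2.58 Å long (0.03). The point at 74% of that stretch is not the path's end: its energy stands 71.5 kcal/mol above the minimum at the product end of the path. The step has a 5.7 kcal/mol reaction energy in electronic energy between the minima at the two ends of the path at B3LYP-D3(BJ)/def2-SVP in the gas phase.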